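`O=S(=O)(c1ccccc1)[CH:4]=[N+:7]=[N-:1].CS[C:3]#[CH:5]>>CS[C:3]1=[CH:5][N:1]=[N:7][C@@H:4]1S(=O)(=O)c1ccccc1`

`O=S(=O)(c1ccccc1)[CH:4]=[N+:7]=[N-:1].C[C:3]#[CH:5]>>C[C:3]1=[CH:5][N:1]=[N:7][C@@H:4]1S(=O)(=O)c1ccccc1`

The two reactions shown share their class: either one, taken from left to right as drawn, is a 1,3-dipolar cycloaddition of a diazo compound to an alkyne.

One change between the two: the group on C3, methylthio in the methylthio member and methyl in the methyl member. Left-hand side of each reaction: two separate molecules. One is the diazo compound, the same in both members. Its C4 carries a hydrogen and the phenylsulfonyl group and is double-bonded to N7, and N7 is double-bonded to N1, with a formal plus charge on N7 and a formal minus charge on N1. The other is the alkyne, with C3 triple-bonded to C5 and a hydrogen on C5. Right-hand side: one molecule, a ring of five atoms, running C3, C5, N1, N7, C4, with the formal charges gone. Two bonds are new on this side: C4-C3 forms and N1-C5 forms. No connection between atoms is gone. C4-N7 drops to a single bond. C3-C5, triple on the left-hand side, is double on the right-hand side.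

Now the changed group. On the left-hand side it sits directly on C3, an atom whose bonds change. On the right-hand side it sits on that same atom, now a ring carbon bonded to C4 and double-bonded to C5. In the methylthio member a sulfur is attached to C3 and stands between C3 and a methyl carbon. In the methyl member the group's carbon is attached to C3 directly.

A reaction energy is, for both members, the difference between the separate, relaxed molecules of the two sides, left-hand side subtracted from right-hand side; only the medium changes; the reaction energies stay electronic and at B3LYP-D3(BJ)/def2-SVP; in the solvent model no structure is relaxed again: reactants and products stand as optimised in the gas phase; lower means further towards the negative; at 1.0 kcal/mol or less apart, two reaction energies are too close to call.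

The reaction energies in the gas phase are -61.0 kcal/mol (the methylthio member) and -57.3 kcal/mol (the methyl member): a difference of 3.7 kcal/mol, and the methylthio member lies lower.

In a conductor-like polarizable continuum model of toluene the reaction energy of the methylthio member is -61.5 kcal/mol and that of the methyl member -57.1 kcal/mol: the methylthio member is lower in reaction energy by 4.4 kcal/mol.

On paper, the methyl member's reaction forwards and the methylthio member's backwards add up to an exchange, whose energy is the methyl member's reaction energy less the methylthio member's.

As the medium changes, the methylthio member's reaction energy shifts by -0.5 kcal/mol, the methyl member's by +0.2 kcal/mol; the difference reads +3.7 kcal/mol in the gas phase and +4.4 kcal/mol in the conductor-like model of toluene and so changes by 0.7 kcal/mol.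

For 329 pairs from 315 reactions of the class, the median shift of a reaction energy is 0.5 kcal/mol in size, the median change of a difference 0.3 kcal/mol; eight in ten differences change by 0.8 kcal/mol or less; 261 pairs can be ranked in the gas phase, and in the conductor-like model of toluene the ranking is unchanged in 241, reversed in none and lost, as too close, in 20; this pair is part of that count.

If the pair is a new one of this class, the difference in the gas phase serves as the estimate in the conductor-like model of toluene, to within 0.8 kcal/mol eight times out of ten; in 241 of the 261 ranked pairs the lower member stays the same; single reaction energies are shifted more, but less than twice as much: 0.5 kcal/mol against 0.3 kcal/mol in the median; the counts compare one setting with the other and give no verdict on the continuum model.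

Carried over unchanged, this pair's difference would be off by 0.7 kcal/mol, within the 0.8 kcal/mol allowed; and the methylthio member keeps the lower reaction energy from the gas phase to the conductor-like model of toluene.

How often such an estimate holds was counted on some computed cases of the class; for further cases it may hold less often.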